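`C[N:6](C)/[C:9](N)=[CH:3]\[C:1](=O)O`

How far apart do the two computed barriers of this step lie, and what allowance does that give a next step of its class? A dimethylamino group and an amino group sit on C9, and a carboxylic acid group sits next to them on C3, in `C[N:6](C)/[C:9](N)=[CH:3]\[C:1](=O)O>>C[N:6](C)[C:1](=O)O.N[C:9]#[CH:3]`. The bonds that change in this step: a carbon-nitrogen bond forms, a carbon-carbon bond breaks, a carbon-nitrogen bond breaks and a carbon-carbon double bond becomes a triple bond; the members of its class, steps that start from one molecule, drawn from a public data set and recomputed here, share this pattern. In the steps of one class the same bonds change and the same ones share an atom; the members have at most 10 non-hydrogen atoms. The reactant is one open-chain molecule, a substituted acrylic acid: C9 and C3 share a carbon-carbon double bond, C9 bears N6 and the amino nitrogen, and C3 bears one hydrogen and C1. N6 carries two methyl groups, and C1 carries the carbonyl oxygen and the hydroxyl group. As drawn, N6 and C1 stand on the same side of the C9-C3 double bond. The new bond N6-C1 joins the dimethylamino nitrogen to the acid carbon. C1-C3 breaks, N6-C9 breaks, and C9-C3 rises to a triple bond. At the saddle point the reacting atoms N6, C9, C3 and C1 form a ring of four atoms. One molecule gives two: dimethylcarbamic acid, in which N6 bears C1 beside its two methyl groups, and aminoacetylene, in which C9 bears the amino group and C3 its hydrogen. The geometries come from B3LYP-D3(BJ)/def2-SVP; the barriers, electronic energies in the gas phase, count from the minimum at the reactant end of the path. From B3LYP/def2-SVP to B3LYP-D3(BJ)/def2-SVP this step's barrier goes from 85.9 kcal/mol to 85.7 kcal/mol: by -0.2 kcal/mol. Of its class 56 steps are computed alike: for them that move has a median of -0.1 kcal/mol, and eight of ten lie between -1.1 kcal/mol and +0.5 kcal/mol: this step lies inside that span. In the median the class hardly moves, by -0.1 kcal/mol: what matters is the allowance; take the barrier at B3LYP/def2-SVP of a next step computed alike and add the median of its class; the barrier at B3LYP-D3(BJ)/def2-SVP should lie within 1.0 kcal/mol of that: eight of ten or more of the counted steps lay inside. This step's own barriers, 85.9 kcal/mol at B3LYP/def2-SVP and 85.7 kcal/mol at B3LYP-D3(BJ)/def2-SVP, differ by 0.2 kcal/mol; with the median added the sum reads 85.8 kcal/mol and misses by 0.1 kcal/mol: within the allowance. This step belongs to the 56 steps counted.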